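As drawn, the azomethine ylide `C/[N+:3]([CH2-:2])=[CH:1]/c1ccccc1` carries a phenyl group on C1 and a methyl group on N3, and its other terminus, C2, is a bare methylene end. Propyne, `C[C:5]#[CH:9]`, has a methyl group on C5 and a hydrogen on C9. Each molecule presents one substituted and one unsubstituted reacting carbon, and each end of the ylide can bond to either end of the alkyne.

The substituted carbon at unsubstituted carbon path is `C/[N+:3]([CH2-:2])=[CH:1]/c1ccccc1.C[C:5]#[CH:9]>>C[N:3]1[CH2:2][C:5](C)=[CH:9][C@H:1]1c1ccccc1`: C1-C9 forms and C2-C5 forms, giving `CC1=C[C@@H](c2ccccc2)N(C)C1`, in which the phenyl-bearing carbon is bonded to the ring carbon that bears hydrogen. The substituted carbon at substituted carbon path is `C/[N+:3]([CH2-:2])=[CH:1]/c1ccccc1.C[C:5]#[CH:9]>>C[N:3]1[CH2:2][CH:9]=[C:5](C)[C@H:1]1c1ccccc1`: C1-C5 forms and C2-C9 forms, giving `C[C:5]1=[CH:9][CH2:2][N:3](C)[C@@H:1]1c1ccccc1`, in which the phenyl-bearing carbon is bonded directly to the methyl-bearing carbon. In both products the five atoms N3, C1, C2, C5 and C9 make up the ring. C1-N3 drops to a single bond, and C5-C9, triple in propyne, is a double bond in the ring.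

From these structures the forecaster reasoned that C1 would be the more encumbered terminus of the ylide, and that C2 would be the exposed one. It judged that propyne would offer only a mild electronic bias. Joining C1 to C5 would place the phenyl and methyl groups close together across one forming bond. Joining C1 to C9 should split the substituted ends, with one unsubstituted partner expected in each forming bond. The forecaster expected that the substituted carbon at unsubstituted carbon path would have the lower barrier.

The level is ωB97M-V/def2-TZVP//B3LYP-D3(BJ)/def2-SVP in the gas phase, the energies are given in electronic energy and a barrier is counted from the separated molecules, unless something else is named. On this pair of barriers, the blind forecast that the substituted carbon at unsubstituted carbon path would have the lower barrier does not hold: the barrier in electronic energy above the separated molecules at ωB97M-V/def2-TZVP//B3LYP-D3(BJ)/def2-SVP in the gas phase on the substituted carbon at unsubstituted carbon path, 3.8 kcal/mol, and that on the substituted carbon at substituted carbon path, 3.8 kcal/mol, are about the same.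

Next come the saddle points themselves, where the reacting atoms form a ring of five atoms on both paths. Bond orders are Wiberg bond orders in the IAO basis, at B3LYP-D3(BJ)/def2-SVP. Along the substituted carbon at unsubstituted carbon path, the optimised structure shows 2.46 Å for C1-C9 and 2.40 Å for C2-C5 at the transition state of the substituted carbon at unsubstituted carbon path. The two forming bonds have made 22% of their change in bond order on average. At the transition state of the substituted carbon at unsubstituted carbon path, C2-C5 and C1-C9 are about equally far along.

Turning to the substituted carbon at substituted carbon path, the optimised structure has 2.61 Å for C1-C5 and 2.31 Å for C2-C9 at the transition state of the substituted carbon at substituted carbon path. The two forming bonds have made 22% of their change in bond order on average.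

Set side by side, the barrier in electronic energy above the separated molecules at ωB97M-V/def2-TZVP//B3LYP-D3(BJ)/def2-SVP in the gas phase of the substituted carbon at substituted carbon path and that of the substituted carbon at unsubstituted carbon path lie 0.0 kcal/mol apart, which counts as about the same. The substituted carbon at substituted carbon path and the substituted carbon at unsubstituted carbon path lie too close to name a winner.

What sets the two saddle points apart? Progress is the opening question: the mean share of their change in bond order that the two forming bonds have made at the transition state of the substituted carbon at unsubstituted carbon path, 22%, and that at the transition state of the substituted carbon at substituted carbon path, 22%, are about the same. On their position along the path, the transition state is early in both paths. The balance between the two forming bonds is a separate matter: the synchronicity at the transition state of the substituted carbon at unsubstituted carbon path, 0.94, is larger than that at the transition state of the substituted carbon at substituted carbon path, 0.81.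

For the two products, the reaction energy in electronic energy between the separate, relaxed molecules of the two sides at ωB97M-V/def2-TZVP//B3LYP-D3(BJ)/def2-SVP in the gas phase on the substituted carbon at unsubstituted carbon path, -84.4 kcal/mol, and that on the substituted carbon at substituted carbon path, -85.3 kcal/mol, are about the same. A second pair of barrier values stands beside these: the barrier in electronic energy above the separated molecules at B3LYP-D3(BJ)/def2-SVP in the gas phase on the substituted carbon at unsubstituted carbon path, 2.2 kcal/mol, is higher than that on the substituted carbon at substituted carbon path, 1.1 kcal/mol.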